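In the reaction `N[CH:3]=[O:7].N/[CH:6]=[CH:2]\N>>N[C@H:3]1[O:7][C@H:6](N)[CH:2]1N`, an amino group sits directly on each of the reacting carbons C3, C2 and C6. This step is classed by the bonds that change in it: a carbon-carbon bond forms, a carbon-oxygen bond forms, a carbon-carbon double bond becomes a single bond and a carbon-oxygen double bond becomes a single bond; the other members are steps that start from two molecules, taken from a public data set and computed anew, that share this pattern. In the steps of one class the same bonds change and the same ones share an atom; the members have at most 10 non-hydrogen atoms. Formamide, `N[CH:3]=[O:7]`, supplies the carbonyl group: C3 bears the amino group and one hydrogen and is doubly bonded to O7, which carries nothing further. The other molecule, `N/[CH:6]=[CH:2]\N`, is an ethene with one amino group and one hydrogen on each of its doubly bonded carbons, C2 and C6, the two amino groups drawn cis. Each alkene carbon has an amino group on it and a second one on its neighbour. Neither molecule contains a ring. The two molecules join at two sites. C3-C2 forms between the carbonyl carbon and one alkene carbon, and O7-C6 forms between the carbonyl oxygen and the other alkene carbon. C2-C6 drops to a single bond, and C3-O7 drops to a single bond. New in the product `N[CH:2]1[C@@H:3](N)[O:7][C@@H:6]1N` is a four-membered oxetane ring: C3 now bears C2 beside its amino group, C6 now bears O7 beside its amino group, and O7 is an ether oxygen between C3 and C6. On geometries from B3LYP-D3(BJ)/def2-SVP throughout: electronic energies in the gas phase, with barriers from the separated molecules. This step's barrier is 41.4 kcal/mol at B3LYP/def2-SVP and 36.4 kcal/mol at B3LYP-D3(BJ)/def2-SVP: it moves by -5.0 kcal/mol. The 193 steps of its class computed alike show -5.7 kcal/mol in the median for that change, eight of ten between -7.1 kcal/mol and -4.8 kcal/mol: this step lies inside that span. A next step of this class computed alike: its barrier at B3LYP/def2-SVP plus the class's median, give or take 1.4 kcal/mol, is what to expect at B3LYP-D3(BJ)/def2-SVP: it held in eight of ten or more of these steps. Left as it stands, this step's 41.4 kcal/mol at B3LYP/def2-SVP lies 5.0 kcal/mol from its barrier at B3LYP-D3(BJ)/def2-SVP; once the median is added the distance is 0.7 kcal/mol (the sum: 35.7 kcal/mol): within the allowance. This step is one of the 193 steps counted.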